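A: Read the step from the left, `C[C:8](C)([CH3:6])[O:1][C:4](N1CCN(Cc2cc(Cl)ccc2C(F)(F)F)c2cc(-c3ccc(C(=O)N4CCC(N5CCCC5)CC4)cc3)cnc21)=[O:5]>>C[C:8](C)=[CH2:6].O=C(c1ccc(-c2cnc3c(c2)N(Cc2cc(Cl)ccc2C(F)(F)F)CCN3[C:4](=[O:1])[OH:5])cc1)N1CCC(N2CCCC2)CC1`: C8 bears two methyl groups, the methyl carbon C6 and O1, and H6 sits on C6, while C4 bears O1, the carbonyl oxygen O5 and a ring nitrogen.

B: What has to change between the two sides?

A: In kind, the step is a loss of isobutene from a tert-butyl carbamate.

A: O5-H6 forms, and both C8-O1 and C6-H6 break. C8-C6 rises to a double bond, O1-C4 rises to a double bond, and C4-O5 falls to a single bond.

B: So the oxygen that takes up H6 is O5, the carbonyl oxygen, and C8 is the carbon that parts from O1. The hydrogen comes from a methyl carbon attached to C8. How long are the two breaking bonds in the reactant?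

A: The reactant has C8-O1 of length 1.46 Å at the start of the path and a C6-H6 distance of 1.09 Å at the path's start.

B: And how far apart are these atoms at the saddle point, with O5 and H6 beside them?

A: The optimised structure has 1.37 Å for O5-H6 and 2.17 Å for C8-O1 and 1.27 Å for C6-H6 in the transition state.

B: What is the distance for that new bond in the product?

A: The product has O5-H6 measuring 0.98 Å at the path's product end.

B: What do the bond orders say about the saddle point?

A: Here, the bond orders are Wiberg values, taken from GFN2-xTB. For the three drawn bonds, the transition state has an O5-H6 bond order of 0.30 at the transition state, a C8-O1 bond order of 0.20 and a C6-H6 bond order of 0.52.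

B: And the three bonds that change between single and double?

A: The same structure has a C4-O5 bond order of 1.33, an O1-C4 bond order of 1.48 and a C8-C6 bond order of 1.38.

B: How high does the barrier lie, and where does the step finish?

A: Both energies and geometries were taken from a neural network potential named OrbMol v2. The potential was built to copy ωB97M-V/def2-TZVPD. A small network taught on like steps at the potential's target DFT level adjusted the electronic energies and left the geometries unchanged. Next, the measure is gas-phase free energy (low modes treated after Grimme, at 298 K and 1 atm), from the reactant-side minimum. The climb comes out as a barrier of 36.6 kcal/mol. For the step as a whole, the calculation gives an energy change of 10.3 kcal/mol, from start to end of the path, the products lying together as one complex. The barrier rests on a single starting conformer. The correction enters the electronic energy only, and the thermal terms are the potential's own.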